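The drawing `[RhH:3]<-1(<-[P](C(C)C)(C(C)C)C(C)C)(<-[C-]#[O+])(<-[CH:2](=[CH2:1]1)[C@]1(C=C[C@H](n2cc(C)c([nH]c2=O)=O)S1)CO)<-[C-]#[O+]>>[Rh:3](<-[C-]#[O+])([C@H:2]([CH3:1])[C@@]1(S[C@@H](n2c(=O)[nH]c(c(c2)C)=O)C=C1)CO)(<-[P](C(C)C)(C(C)C)C(C)C)<-[C-]#[O+]` is read here from the thymine ring toward the metal. One nitrogen of thymine is bonded to a carbon of a ring that contains sulfur. That ring also holds one carbon-carbon double bond, and its other carbon next to sulfur is quaternary. This quaternary carbon bears a hydroxymethyl group and the vinyl unit C2-C1, and from this unit the walk reaches Rh3. Arrows in the drawing mark atoms through which ligands lend electrons to the metal, and neighbouring carbons with arrows are held side-on as one unit. OrbMol v2 (a neural network potential) produced coordinates and energies. At the start Rh3 carries triisopropylphosphine and two carbon monoxide ligands. H3 is the remaining atom on Rh3, and the vinyl unit sits on the metal through both C2 and C1. The step is a hydride shift from rhodium to the end carbon of a bound alkene. As drawn, C1-H3 forms, and Rh3-H3 and Rh3-C1 break. The end of the step leaves a methyl group at C1, with C2 as the one carbon of the former vinyl unit on Rh3, and with the phosphine and both carbonyl ligands still in place.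

The drawing leaves several matters open. How many arrangements of the ligands around Rh3 enter the calculation? One arrangement of the ligands was computed. How does the alkene lie toward H3 before the hydrogen moves? At the start the alkene lies across the line from Rh3 to H3, so its turn is part of the climb. What happens along C2-C1 across the three points? In the starting form C2-C1 is 1.40 Å, at the top of the barrier 1.44 Å, in the final form 1.53 Å. Where does H3 stand as it passes from the metal to the carbon? Rh3-H3 is 1.55 Å in the starting form and 1.62 Å at the top of the barrier. C1-H3 passes from 1.57 Å at the top of the barrier to 1.09 Å in the final form. How do the two carbons sit on Rh3 at the saddle? Rh3-C1 is 2.23 Å at the top of the barrier, and at the top of the barrier Rh3-C2 is 2.12 Å. What angles frame the moving hydrogen there? The angle C2-Rh3-H3 is 76° at the top of the barrier, and the angle Rh3-H3-C1 is 88° at the top of the barrier.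

What does the passage cost, and on what footing is that cost computed? OrbMol v2 was fitted to ωB97M-V/def2-TZVPD, and a small network trained at this level on similar steps corrected the electronic energies. Zero-point energy is left out of the electronic energies, while a hydrogen moves in this step. Barriers start from the first minimum, as gas-phase electronic energy. The step requires a climb of 15.3 kcal/mol to the saddle point. The path was traced from one starting conformer. End minus start comes to -0.5 kcal/mol, and the two count as level.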